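How much of the carbon-chlorine bond remains at the transition state of the step `c1(nc(c(SC)[c:2](n1)[Cl:1])N1CCN(C)CC1)N(C)C.c1[c:4]([O-:9])ccc(F)c1>>c1(nc(n[c:2]([O:9][c:4]2ccc(cc2)F)c1SC)N(C)C)N1CCN(C)CC1.[Cl-:1]`? The drawing shows an attack by an anion at an aromatic carbon that carries a halogen. The substrate `n1c(N2CCN(C)CC2)c(SC)[c:2](nc1N(C)C)[Cl:1]` is built on a pyrimidine ring, in which C2 bears Cl1 and stands between a ring nitrogen and the ring carbon that carries the methylthio group. A dimethylamino group and a methylpiperazine ring, bound through one of its nitrogens, stand on the two remaining ring carbons. The 4-fluorophenoxide `c1cc(F)cc[c:4]1[O-:9]` has its formal negative charge on O9, which is bonded to C4, and its fluorine stands on the ring carbon opposite C4. In the product `N(C)(C)c1nc(N2CCN(CC2)C)c(SC)[c:2](n1)[O:9][c:4]1ccc(F)cc1`, C2 is bonded to O9, and Cl1 appears as chloride. One bond forms, C2-O9, and one breaks, C2-Cl1. None of the other substituents changes its drawn bonds. What, then, does the saddle point look like: how long is each of these two bonds there, and how much bond order does each carry? In what follows, bond orders (Wiberg) and charges are those of GFN2-xTB. The substrate shows C2-Cl1 at 1.75 Å at the start of the path, and the saddle point has C2-O9 of length 1.87 Å and C2-Cl1 at 1.78 Å at the transition state. The new ether bond measures a C2-O9 distance of 1.36 Å at the end of the path. In terms of bonding, the saddle point carries a bond order of 0.40 for C2-O9 in the transition state and a bond order of 0.90 for C2-Cl1. The other bond at O9 has a bond order of 1.23 for C4-O9. Which partner supplies the electrons for the new bond? The 4-fluorophenoxide has given up charge at the transition state, and the substrate has taken up charge at the transition state. How high is the saddle point, and where does the step finish in energy? The source of the energies and structures is OrbMol v2 (a neural network potential). Numbers mean gas-phase electronic energy, counted from the two partners' complex, where nothing else is named. The climb comes out as a barrier of 15.5 kcal/mol. For the whole step, the calculation gives a reaction energy of -25.1 kcal/mol, between the minima at either end, with the products still together as one complex. A single initial conformer stands behind the barrier. The potential approximates ωB97M-V in def2-TZVPD. One shift fitted to DFT on related steps lowered the energy of the saddle point by three tenths of a kcal/mol.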